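`Fc1c(F)c(F)c([C:10]([CH:1]=[C:3]=[O:2])=[O:8])c(F)c1F.CO[C:5]#[CH:6]>>CO[c:5]1[o:8][c:10](-c2c(F)c(F)c(F)c(F)c2F)[cH:1][c:3](=[O:2])[cH:6]1`

`FC(F)(F)c1cccc([C:10]([CH:1]=[C:3]=[O:2])=[O:8])c1.CO[C:5]#[CH:6]>>CO[c:5]1[o:8][c:10](-c2cccc(C(F)(F)F)c2)[cH:1][c:3](=[O:2])[cH:6]1`

One class holds both reactions shown: taken from left to right as drawn, either one is a [4+2] cycloaddition of an alpha-oxoketene with an alkyne to a 4H-pyran-4-one.

The pentafluorophenyl member and the 3-(trifluoromethyl)phenyl member differ in one group, the aryl ring bonded to C10. In the pentafluorophenyl member this ring bears five fluorine atoms; in the 3-(trifluoromethyl)phenyl member it bears one trifluoromethyl group, meta to C10. On the left-hand side of each reaction stand two molecules. One is the alpha-oxoketene, in which C10 is a carbonyl carbon double-bonded to O8 and singly bonded to C1, while C1 is double-bonded to C3 and C3 to O2. The other is the alkyne, with C5 triple-bonded to C6 and a methoxy group on C5. The right-hand side of each reaction is one molecule, with a six-membered ring of one oxygen atom and five carbon atoms. That ring runs through O8, C5, C6, C3, C1 and C10 and closes back on O8. Two bonds stand there that the left-hand side lacks: O8-C5 and C3-C6. No drawn bond is gone outright: O8-C10 drops to a single bond, C1-C3 drops to a single bond, C5-C6 drops to a double bond, and C10-C1 rises to a double bond. The changed group sits on C10 on each side, an atom whose bonds change: on the left on the carbonyl carbon, on the right on the ring atom between O8 and C1.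

The reaction energies compared come from the single level B3LYP-D3(BJ)/def2-SVP, for the gas phase; for both members the reaction energy is taken between the separate, relaxed molecules of the two sides, right-hand side less left-hand side; lower means further towards the negative; at 1.0 kcal/mol or less apart, two reaction energies are too close to call; structures are not part of the comparison: reactants and products are those of B3LYP-D3(BJ)/def2-SVP, and so are the harmonic frequencies; a molecule's zero-point-corrected energy takes in, beside the electronic energy, the energy that its harmonic vibrations keep at absolute zero. Taken in electronic energy, the reaction energy is -75.9 kcal/mol in the pentafluorophenyl member's case and -74.3 kcal/mol in the 3-(trifluoromethyl)phenyl member's; the difference comes to 1.6 kcal/mol, and the lower value belongs to the pentafluorophenyl member. The reaction energies in the zero-point-corrected energy are -70.3 kcal/mol (the pentafluorophenyl member) and -69.1 kcal/mol (the 3-(trifluoromethyl)phenyl member), so that the pentafluorophenyl member lies 1.2 kcal/mol lower. The difference, the 3-(trifluoromethyl)phenyl member's reaction energy less the pentafluorophenyl member's, is what a formal exchange would cost or give: the 3-(trifluoromethyl)phenyl member's reaction forwards together with the pentafluorophenyl member's backwards. The pentafluorophenyl member's reaction energy shifts by +5.6 kcal/mol between electronic energy and the zero-point-corrected energy; the 3-(trifluoromethyl)phenyl member's shifts by +5.2 kcal/mol; with its sign, the difference is +1.6 kcal/mol before and +1.2 kcal/mol after the change, 0.4 kcal/mol apart. The count for this class covers 333 pairs built from 229 reactions: by size, reaction energies shift by 5.6 kcal/mol in the median and differences change by 0.1 kcal/mol; eight in ten differences change by no more than 0.3 kcal/mol; a lower member can be named in electronic energy in 217 pairs: in the zero-point-corrected energy the same member is lower in 214, the other in none, and the call is too close in 3; that count includes this pair. In the case of one more pair from this class, the difference in electronic energy serves as the estimate in the zero-point-corrected energy, to within 0.3 kcal/mol eight times out of ten; in 214 of the 217 ranked pairs the lower member stays the same; the 0.1 kcal/mol of a difference compares with 5.6 kcal/mol for a reaction energy on its own: at least double; the accuracy of the harmonic treatment is not what these counts test. This pair: a change of 0.4 kcal/mol in the difference, outside the 0.3 kcal/mol that covers eight pairs in ten; the ranking is the same both times: the pentafluorophenyl member lies lower in electronic energy and in the zero-point-corrected energy.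

How often such an estimate holds was counted on some computed cases of the class; for further cases it may hold less often.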